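Notes to self: one nitrone, one terminal alkyne, four versions of the alkyne. The nitrone is the same throughout, `C=C/[CH:4]=[N+:7](/C)[O-:3]`. C4 carries the vinyl group and a hydrogen, N7 carries a methyl group and the formal plus charge, and O3 carries the formal minus charge. The alkyne, here `CC[C:5]#[CH:8]`, has a hydrogen on C8 and the varied group directly on C5.

Drawn for the ethyl member, the step is `C=C/[CH:4]=[N+:7](/C)[O-:3].CC[C:5]#[CH:8]>>C=C[C@@H:4]1[N:7](C)[O:3][CH:8]=[C:5]1CC`. Two bonds form, C4-C5 and O3-C8, and the reacting atoms make a ring of five atoms at the transition state. C4-N7 drops to a single bond, and the triple bond C5-C8 is drawn double in the product.

Now the four alkynes: ethyl `[CH:8]#[C:5]CC`, ethoxy `[CH:8]#[C:5]OCC`, cyclopropyl `[CH:8]#[C:5]C1CC1` and methoxy `[CH:8]#[C:5]OC`. The varied group sits right on a reacting atom, C5, which takes the new bond to C4. As drawn they fall into two pairs. Ethoxy and methoxy attach to C5 through oxygen, while ethyl and cyclopropyl attach through carbon.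

From the structures alone, the group on C5 should shape the ranking in two ways: through the charge along the triple bond and through the ease of bending the alkyne. The forecaster reasoned that O3 would be the electron-rich end of the nitrone and C4 the electron-poor end. The forecaster expected this pairing to be comfortable with C5 as the richer alkyne carbon and C8 as the poorer one. It expected an alkoxy lone pair to push density out to C8 and to leave C5 positive. Both new bonds would then form against the polarization, and the forecaster expected the alkoxy members to climb highest. The forecaster judged ethoxy the stronger donor of the two and expected it to sit above methoxy. Ethyl was expected to be a mild donor that would leave the alkyne close to unpolarized, with a middling barrier. The forecaster thought that cyclopropyl would donate through its bent bonds into the developing pi system at C5 and would ease the bending there. The forecaster concluded that the barriers would rise from cyclopropyl through ethyl and methoxy to ethoxy.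

On to the energies: unless something else is named, barriers are counted from the separated molecules and given in electronic energy, in the gas phase, at ωB97M-V/def2-TZVP//B3LYP-D3(BJ)/def2-SVP. The blind forecast that the barriers would rise in the order the cyclopropyl member, the ethyl member, the methoxy member and the ethoxy member stays open: the calculation does not settle it: in rising order of the barrier in electronic energy above the separated molecules at ωB97M-V/def2-TZVP//B3LYP-D3(BJ)/def2-SVP in the gas phase: the ethoxy member, 15.3 kcal/mol, and the methoxy member, 15.3 kcal/mol, and the cyclopropyl member, 16.0 kcal/mol, and the ethyl member, 16.0 kcal/mol, about the same. That leaves a range of 0.7 kcal/mol between the lowest and the highest value of the barrier in electronic energy above the separated molecules at ωB97M-V/def2-TZVP//B3LYP-D3(BJ)/def2-SVP in the gas phase in the series. Beside it stands a range of 0.6 kcal/mol between the lowest and the highest value of the barrier in electronic energy above the separated molecules at B3LYP-D3(BJ)/def2-SVP in the gas phase in the series.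

Next quantity, one at a time: the energy of the whole step, with the new ring closed. In rising order of the reaction energy in electronic energy between the separate, relaxed molecules of the two sides at ωB97M-V/def2-TZVP//B3LYP-D3(BJ)/def2-SVP in the gas phase: the methoxy member, -49.5 kcal/mol, and the ethoxy member, -49.2 kcal/mol, about the same; the cyclopropyl member, -44.1 kcal/mol, and the ethyl member, -43.8 kcal/mol, about the same.

Now the transition states themselves. The charges are IAO charges and the bond orders are of Wiberg's kind, in the IAO basis, at B3LYP-D3(BJ)/def2-SVP. The transition state is early in all four members.

Two bonds to watch, C4-C5 and O3-C8. C4-C5 has made 32% of its change in bond order at the transition state of the ethyl member, and O3-C8 has made 35% of its change in bond order. O3-C8 and C4-C5 are about equally far along at the transition state of the ethyl member. Switching to an oxygen-linked group, C4-C5 has made 33% of its change in bond order at the transition state of the ethoxy member, and O3-C8 has made 32% of its change in bond order. C4-C5 and O3-C8 are about equally far along at the transition state of the ethoxy member. The cyclopropyl alkyne gets one line: at the transition state of the cyclopropyl member, O3-C8 and C4-C5 are about equally far along.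

Then the distance across the forming carbon-oxygen bond: in rising order of the length of O3-C8 at the transition state: the cyclopropyl member, 1.99 Å, and the ethyl member, 2.00 Å, about the same; the ethoxy member, 2.11 Å, and the methoxy member, 2.12 Å, about the same.

Charges last, with the atom that carries the group: in rising order of the charge on C5 at the transition state: the cyclopropyl member, -0.09 e, and the ethyl member, -0.09 e, about the same; the ethoxy member, 0.10 e, and the methoxy member, 0.10 e, about the same. Its terminal neighbour comes next: in rising order of the charge on C8 at the transition state: the ethoxy member, -0.27 e, and the methoxy member, -0.27 e, about the same; the cyclopropyl member, -0.16 e, and the ethyl member, -0.16 e, about the same. Over on the nitrone, the methoxy member has -0.04 e on C4 at the transition state of the methoxy member and -0.41 e on O3. The ethyl member has -0.04 e on C4 at the transition state of the ethyl member and -0.41 e on O3.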